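Notes to self, this step only, starting from the drawn structures. The azide `COC[N:5]=[N+:2]=[N-:6]` is a chain of three nitrogens: N5, N2 and N6. N5 carries a methoxymethyl group, so the carbon bonded to N5 also has an ether oxygen on it. N2 stands in the middle with the formal positive charge. N6 stands at the end of the chain with the formal negative charge and carries no substituent. The alkyne `[CH:1]#[C:3]COC(F)(F)F` has its triple bond between C1 and C3. C1 is the terminal carbon and bears one hydrogen. C3 bears a methylene group, and an oxygen links that methylene to a trifluoromethyl group, so the three fluorines sit on the carbon at the far end of that chain.

With labels, the whole step reads `COC[N:5]=[N+:2]=[N-:6].FC(F)(F)OC[C:3]#[CH:1]>>COC[n:5]1[n:2][n:6][c:3](COC(F)(F)F)[cH:1]1`. Two bonds are drawn as new: N5-C1 forms, and N6-C3 forms. The end atoms of the azide chain go to the two carbons of the alkyne, and N2 stays between N5 and N6. The drawn product has a ring of five atoms. Both C1-C3 and N2-N6 lie inside that ring. The hydrogen stays on C1, and the chain with the trifluoromethyl group stays on C3.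

The step drawn here, read from left to right, is a 1,3-dipolar cycloaddition of an azide to an alkyne.

Two conventions for these notes, then the path. For the energies, energies are given in electronic energy at B3LYP-D3(BJ)/def2-SVP in the gas phase and a barrier is counted from the complex of the two partners, unless something else is named. For the bonds, charges are IAO charges and bond orders are Wiberg bond orders in the IAO basis.

Where do the atoms of N5-C1 and N6-C3 stand on the climb? Once 26% of the stretch of the path in which the bonds change lies behind, the electronic energy at B3LYP-D3(BJ)/def2-SVP in the gas phase has come to 19.1 kcal/mol above the complex of the two partners; N5-C1 measures 2.20 Å (bond order 0.24), N6-C3 measures 2.31 Å (0.21).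

Where does the transition state lie? 31% of the stretch of the path in which the bonds change lies before the transition state.

How high is it? The calculation finds a barrier that comes to 19.4 kcal/mol above the complex of the two partners, in electronic energy at B3LYP-D3(BJ)/def2-SVP in the gas phase. Right beside it stands a barrier that comes to 21.9 kcal/mol above the complex of the two partners, in electronic energy at ωB97M-V/def2-TZVP//B3LYP-D3(BJ)/def2-SVP in the gas phase.

Is this transition state early or late? Early or late is judged here by the bond orders: on average the two forming bonds have come 22% of their way at the transition state (early under 40%, late over 60%), which makes it early; the place on the way, in per cent of the stretch, is a second measure. The path runs in one stage.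

On the other side of the transition state, the bonds to read are again N5-C1 and N6-C3: once 75% of the stretch of the path in which the bonds change lies behind, the electronic energy at B3LYP-D3(BJ)/def2-SVP in the gas phase has come to 18.3 kcal/mol below the complex of the two partners; N5-C1 measures 1.64 Å (bond order 0.94), N6-C3 measures 1.71 Å (0.93).

The path goes on beyond the point at 75% of that stretch: the energy there is still 49.3 kcal/mol above the minimum at the product end of the path. The step has a -67.6 kcal/mol reaction energy between the minima at the two ends of the path, in electronic energy at B3LYP-D3(BJ)/def2-SVP in the gas phase.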